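`C[O:5][C:3](C)(C)[C@H:9](C)[OH:2]`

Bonds to make and break, with C3, C9, O2 and O5 at their ends: `C[O:5][C:3](C)(C)[C@H:9](C)[OH:2]>>C[O:5][C@H:9](C)[C:3](C)(C)[OH:2]`. The bonds that change in this step: two carbon-oxygen bonds form and two carbon-oxygen bonds break; the members of its class, steps that start from one molecule, drawn from two public data sets and recomputed here, share this pattern. For the class it counts which bonds change and which of them share an atom, nothing else in the molecule; no member has more than 9 non-hydrogen atoms.

Note to self, read the labels with care. The reactant is a single open-chain alcohol with an ether oxygen on the neighbouring carbon, and there is no ring anywhere in the drawing. The reacting carbons are C3 and C9, bonded to each other. C3 has no hydrogen: it carries two methyl groups and O5. O5 carries a methyl group of its own and is the oxygen of a methoxy group. C9 carries one hydrogen, one methyl group and O2, and it is the stereocentre of the drawing. O2 is the hydroxyl oxygen and carries the hydrogen of that group.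

C3-O5 breaks and C9-O2 breaks. C3-O2 forms and C9-O5 forms. At the saddle point the reacting atoms C3, O2, C9 and O5 form a ring of four atoms.

The product has the same atoms as the reactant, an isomer. In it, C3-O2 is a new bond, and C3 now bears the hydroxyl group beside its two methyl groups. C9-O5 is the other new bond, and C9 now bears the methoxy group.

The two barriers are taken from the minimum at the reactant end of the path; one level serves throughout, B3LYP-D3(BJ)/def2-SVP in the gas phase, for geometries and harmonic frequencies too; in this class one molecule passes through the saddle point. The energy that vibrations keep at absolute zero, the zero-point energy, differs between starting point and saddle point: that difference is added to the electronic barrier. The electronic barrier of this step, 77.8 kcal/mol, becomes 73.8 kcal/mol with zero-point energy: the correction amounts to -4.0 kcal/mol. Four in five of 127 counted steps of the class show a correction from -4.2 kcal/mol to -2.8 kcal/mol, median -3.4 kcal/mol; this step's correction lies inside that range. On a further step of the class take 3.4 kcal/mol off the electronic barrier and keep a margin of 0.8 kcal/mol: that held in at least four of five counted steps. Here: 77.8 kcal/mol less 3.4 kcal/mol leaves 74.4 kcal/mol, against 73.8 kcal/mol computed: 0.6 kcal/mol apart, inside the margin.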